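Look at the reactant with me, `C/C=[CH:5]\[NH:4][C:8](=O)[OH:9]`, and read what sits around the reacting atoms. N4 stands in the middle: on one side it is bonded to C5, an alkene carbon whose partner in the double bond carries a methyl group, and on the other side to C8, the carbon of a carboxyl group. C8 bears a doubly bonded oxygen and the hydroxyl oxygen O9. Now look at the products, `C/C=[CH:5]\[OH:9]` and `O=[C:8]=[NH:4]`. Where has O9 gone? It sits on C5, still with its hydrogen. So the whole hydroxyl group changes place.

Which bonds does that take? C5-O9 forms, N4-C5 breaks and C8-O9 breaks. The bond N4-C8 is drawn single in the reactant and double in the second product, so N4-C8 rises to a double bond. Trace the atoms involved: N4, C5, O9, C8 and back to N4. At the saddle point these reacting atoms form a ring of four atoms.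

How high is the climb through such a ring, and does the answer depend on the level you ask? Both questions are open until you have numbers, and before any number you need the convention: the level is B3LYP-D3(BJ)/def2-SVP in the gas phase and the energies are given in electronic energy, unless something else is named; a barrier is counted from the minimum at the reactant end of the path.

Start with the level that found the structures. For the climb it yields an 85.0 kcal/mol barrier in electronic energy above the minimum at the reactant end of the path at B3LYP-D3(BJ)/def2-SVP in the gas phase. And where do the two fragments end up against the reactant? Across the step the same treatment reports a reaction energy of 21.0 kcal/mol in electronic energy between the minima at the two ends of the path at B3LYP-D3(BJ)/def2-SVP in the gas phase.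

Now take the next name on your list. What does it say of the saddle point? You obtain an 87.1 kcal/mol barrier in electronic energy above the minimum at the reactant end of the path at M06-2X/def2-TZVP//B3LYP-D3(BJ)/def2-SVP in the gas phase. As for the shift, in electronic energy in the gas phase, the change from B3LYP-D3(BJ)/def2-SVP to M06-2X/def2-TZVP//B3LYP-D3(BJ)/def2-SVP raises the barrier, counted from the minimum at the reactant end of the path, by 2.0 kcal/mol. For the products you read a reaction energy of 20.1 kcal/mol in electronic energy between the minima at the two ends of the path at M06-2X/def2-TZVP//B3LYP-D3(BJ)/def2-SVP in the gas phase.

One name is left. Here the climb comes out as an 84.8 kcal/mol barrier in electronic energy above the minimum at the reactant end of the path at ωB97M-V/def2-TZVP//B3LYP-D3(BJ)/def2-SVP in the gas phase. The products stand at a reaction energy of 20.3 kcal/mol in electronic energy between the minima at the two ends of the path at ωB97M-V/def2-TZVP//B3LYP-D3(BJ)/def2-SVP in the gas phase. And the shift of the barrier? In electronic energy in the gas phase, the change from B3LYP-D3(BJ)/def2-SVP to ωB97M-V/def2-TZVP//B3LYP-D3(BJ)/def2-SVP moves the barrier, counted from the minimum at the reactant end of the path, by 0.2 kcal/mol, which counts as about the same.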